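How close can someone get to this barrier and these bond lengths from the drawing alone?

Let us take it slowly. The forecaster could see the structures and the bonds that change. It could see no number of the calculation, no energy, no length and no bond order.

Here is the step as drawn: `Cl[C:3]1=[CH:7]C[CH:4]=[CH:2]1.C/[N:6]=[CH:9]/c1cccnc1>>C[N:6]1[C@H:4]2C[C@H:7]([C:3](Cl)=[CH:2]2)[C@@H:9]1c1cccnc1`.

The step drawn here, read from left to right, is a hetero-Diels-Alder reaction of a diene with a heterodienophile.

Partner A is `Cl[C:3]1=[CH:7]C[CH:4]=[CH:2]1`, which bears C2, C3, C4 and C7, and partner B is `C/[N:6]=[CH:9]/c1cccnc1`, which bears N6 and C9.

Before any number, read the drawing atom by atom. Partner A is a ring of five carbon atoms with chlorine on C3. C3 carries a double bond to C7, and C2 carries a double bond to C4. A methylene carbon links C7 and C4, and it stays bonded to both in the product. Partner B has a methyl group on N6, a pyridyl ring on C9 and a double bond between N6 and C9. Two bonds form: C7-C9 and C4-N6. In the drawn product, C3-C2 rises to a double bond. C7-C3 drops to a single bond, C2-C4 drops to a single bond, and C9-N6 drops to a single bond. At the transition state the reacting atoms form a ring of six atoms, and the path is endo.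

The forecaster reasoned about three things: the barrier, the two new bonds and the place of the transition state on the path. The forecaster reasoned that no strong acceptor would activate the carbon-nitrogen double bond of partner B. It thought the pyridyl group would help the acceptor orbital only modestly. The forecaster expected the nitrogen lone pair and the methyl group to make that bond a reluctant partner. It expected the chlorine on C3 to do little at the two ends of the diene. The forecaster assumed that lost translational and rotational freedom would add an entropic cost on top of the electronic barrier. The forecaster pictured partner A as the nucleophile and C9 as the electrophilic site. It expected C7-C9 to be clearly more developed than C4-N6 at the transition state. The forecaster thought nitrogen would be the less electrophilic end. The forecaster concluded that one developed bond and one long bond would place the transition state in the middle of the path.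

Now to the calculation. The level is ωB97M-V/def2-TZVP//B3LYP-D3(BJ)/def2-SVP in the gas phase, the energies are given in free energy (harmonic, 1 M) and a barrier is counted from the separated molecules, unless something else is named. The climb to the transition state comes out as a barrier of 38.9 kcal/mol at ωB97M-V/def2-TZVP//B3LYP-D3(BJ)/def2-SVP in the gas phase, in free energy (harmonic, 1 M), above the separated molecules. The blind forecast of 31.0 kcal/mol for the barrier in free energy (harmonic, 1 M) above the separated molecules at ωB97M-V/def2-TZVP//B3LYP-D3(BJ)/def2-SVP in the gas phase lies 7.9 kcal/mol under the calculated value. Over the whole step the calculation has a reaction energy of 1.0 kcal/mol at ωB97M-V/def2-TZVP//B3LYP-D3(BJ)/def2-SVP in the gas phase, in free energy (harmonic, 1 M), between the separate, relaxed molecules of the two sides. For the frontier orbitals of the two partners, the gap from the HOMO of partner A to the LUMO of partner B at B3LYP-D3(BJ)/def2-SVP, 4.6 eV, is smaller than the gap from the HOMO of partner B to the LUMO of partner A at B3LYP-D3(BJ)/def2-SVP, 6.1 eV.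

With the energies in place, the geometry comes next. The product supplies the scale, with C7-C9 at 1.57 Å at the product end of the path and C4-N6 at 1.49 Å. The optimised saddle point has C7-C9 at 2.42 Å at the transition state. The forecast of 2.15 Å for C7-C9 is 0.27 Å shorter than the calculated value. The same structure has C4-N6 at 1.85 Å. The forecast of 2.40 Å for C4-N6 is 0.55 Å longer than the calculated value.

One convention comes in here: charges are IAO charges and bond orders are Wiberg bond orders in the IAO basis, at B3LYP-D3(BJ)/def2-SVP. The two new bonds carry a C7-C9 bond order of 0.31 at the transition state and a C4-N6 bond order of 0.55. Inside partner A the calculation has a C3-C2 bond order of 1.42, a C7-C3 bond order of 1.38 and a C2-C4 bond order of 1.29. Partner B, for its part, has a C9-N6 bond order of 1.39. Now for the charge that has crossed between the partners. Partner A has given up 0.07 e of charge at the transition state, and partner B has taken up 0.07 e of charge at the transition state.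

Last comes the place of the transition state on the path, and the forming bonds give the measure. C7-C9 stands at 32% of its change in bond order at the transition state, and C4-N6 stands at 58% of its change in bond order. At the transition state, C7-C9 is less advanced than C4-N6. The blind forecast that C7-C9 would be the more developed bond does not hold. On average the two forming bonds stand at 45% of their change in bond order at the transition state, with a synchronicity of 0.72 at the transition state. The path runs in one stage. The blind forecast that the transition state would be central holds: the transition state is central.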